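Look at the step the way the forecaster did, with the structures alone: `O=[N+]([O-])/[CH:7]=[CH:3]/[CH:5]=[CH2:4].C/[N:8]=[CH:1]/C1OCCO1>>C[N:8]1[CH2:4][CH:5]=[CH:3][C@H:7]([N+](=O)[O-])[C@@H:1]1C1OCCO1`. The forecaster thought of the nitro group on C7 straight away and mistook that end of the diene for the most electrophilic one, which in this nitro diene is the far end, C4. The step drawn here, read from left to right, is a hetero-Diels-Alder reaction of a diene with a heterodienophile. Partner A is `[CH2:4]=[CH:5]/[CH:3]=[CH:7]/[N+](=O)[O-]`, which bears C3, C4, C5 and C7, and partner B is `C/[N:8]=[CH:1]/C1OCCO1`, which bears C1 and N8.

Read the drawing with me. Two bonds must form, C7-C1 and C4-N8, and a ring of six atoms closes. In the drawn product C3-C5 rises to a double bond, while C7-C3, C5-C4 and C1-N8 each drop to a single bond.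

What does that mean for the new carbon-carbon contact? C1 should be the electrophilic end of the carbon-nitrogen double bond. Having mistaken C7 for the electrophilic end of the diene, the forecaster reasoned that bringing two electrophilic centres together would be unfavourable, so it expected C7-C1 to stay long at the transition state. And the other contact? C4-N8 would join the unsubstituted end of the diene to the nucleophilic nitrogen, and the forecaster expected it to be the shorter of the two. How high should the climb be? The forecaster reasoned that a nitro diene and a non-activated imine with no catalyst would have a barrier to get over. How far along should the saddle point sit? The forecaster concluded that the transition state would be central given the advance it pictured in the carbon-nitrogen bond.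

Now to the calculation. Take the endo transition state, where the reacting atoms form a ring of six. The saddle point carries a single imaginary frequency of 434i cm-1, and along the path the bonds change in one stage.

Start with the carbon-carbon contact. The optimised structure has C7-C1 at 2.27 Å at the transition state; the forecast of 2.60 Å for C7-C1 proved 0.33 Å too long. On the carbon-nitrogen side, the same structure has C4-N8 at 2.02 Å. The forecast of 2.05 Å for C4-N8 proved 0.03 Å too long, which counts as a hit. For scale, the path ends with C7-C1 at 1.56 Å at the product end of the path and C4-N8 at 1.46 Å.

How far have the bonds come? The bond orders are of Wiberg's kind, in the IAO basis and the charges are IAO charges, at B3LYP-D3(BJ)/def2-SVP. The saddle point shows a bond order of 0.29 for C7-C1 at the transition state and a bond order of 0.44 for C4-N8. Along the diene chain you find a bond order of 1.39 for C7-C3, a bond order of 1.44 for C3-C5 and a bond order of 1.41 for C5-C4, and partner B shows a bond order of 1.55 for C1-N8. C7-C1 has made 31% of its change in bond order, and C4-N8 has made 44% of its change in bond order. The two forming bonds have made 38% of their change in bond order on average. The blind forecast that the transition state would be central does not hold: the saddle point is early.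

Now the energies. The setting, unless another is named: electronic energy, PBE0-D3(BJ)/def2-TZVP//B3LYP-D3(BJ)/def2-SVP, the gas phase, with a barrier measured from the separated molecules.

Which pair of frontier orbitals stands closer? The gap from the HOMO of partner A to the LUMO of partner B at B3LYP-D3(BJ)/def2-SVP, 7.1 eV, is larger than the gap from the HOMO of partner B to the LUMO of partner A at B3LYP-D3(BJ)/def2-SVP, 3.8 eV. In the saddle point itself, partner A has taken up 0.07 e of charge at the transition state, and partner B has given up 0.07 e of charge at the transition state.

What does it cost to bend the two partners into shape, and what comes back? The 25.2 kcal/mol of electronic energy to distort partner A, the 8.5 kcal/mol of electronic energy to distort partner B and the electronic interaction energy of -20.5 kcal/mol between them add up to the barrier of 13.2 kcal/mol in electronic energy above the separated molecules at B3LYP-D3(BJ)/def2-SVP in the gas phase.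

The step as drawn ends with a reaction energy of -34.9 kcal/mol in electronic energy between the separate, relaxed molecules of the two sides at PBE0-D3(BJ)/def2-TZVP//B3LYP-D3(BJ)/def2-SVP in the gas phase.

Last comes the height of the climb. The barrier in electronic energy above the separated molecules in the gas phase, always with the saddle point and the minima on both sides as optimised at B3LYP-D3(BJ)/def2-SVP, comes to 13.2 kcal/mol at B3LYP-D3(BJ)/def2-SVP, 27.2 kcal/mol at B3LYP/6-31G(d), 15.7 kcal/mol at M06-2X/6-31G(d), 20.6 kcal/mol at M06-2X/def2-TZVP and 17.1 kcal/mol at PBE0-D3(BJ)/def2-TZVP. The blind forecast of 18.5 kcal/mol for the barrier in electronic energy above the separated molecules at PBE0-D3(BJ)/def2-TZVP//B3LYP-D3(BJ)/def2-SVP in the gas phase proved 1.4 kcal/mol too high, which counts as a hit.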